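The bonds to be made in `C1CC1[N+:3](=[CH2:6])[O-:5].C1COC([C:2]#[N:1])O1>>C1COC([C:2]2=[N:1][CH2:6][N:3](C3CC3)[O:5]2)O1` are C6-N1 and O5-C2, and none has to be broken outright. The step drawn here, read from left to right, is a 1,3-dipolar cycloaddition of a nitrone to a nitrile. The nitrone `[CH2:6]=[N+:3]([O-:5])C1CC1` contributes a chain of three atoms: C6, a methylene end, is double-bonded to N3, and N3 is single-bonded to O5. N3 carries the formal positive charge and O5 the formal negative charge. Beyond the chain, N3 bears a cyclopropyl group, attached through one of its three ring carbons. C6 bears two hydrogens, and O5 bears no further substituent. The nitrile `[N:1]#[C:2]C1OCCO1` contributes two atoms, C2 and N1, joined by a triple bond. N1 is terminal. C2 is attached to a carbon of a five-membered dioxolane ring; this ring carbon stands between the two ring oxygens and carries one hydrogen. The other two ring carbons form a bridge of two methylene units between those oxygens. Two bonds form: C6-N1 joins the methylene end of the nitrone to the nitrile nitrogen, and O5-C2 joins the nitrone oxygen to the nitrile carbon. C6-N3 drops to a single bond, and N1-C2 drops from a triple to a double bond. The product `C1COC([C:2]2=[N:1][CH2:6][N:3](C3CC3)[O:5]2)O1` holds a new five-membered ring of C2, N1, C6, N3 and O5, and N3 and O5 carry no formal charge in it. C2 now bears the dioxolane ring, O5 and a double bond to N1, while C6 is a methylene unit between N1 and N3. Barriers from the separated molecules, in electronic energy, in the gas phase, on geometries optimised at B3LYP-D3(BJ)/def2-SVP. The barrier of this step: 12.9 kcal/mol at B3LYP/def2-SVP; 6.1 kcal/mol at B3LYP-D3(BJ)/def2-SVP; the move, -6.8 kcal/mol. Of its class 36 steps are computed alike: for them that move has a median of -6.6 kcal/mol, and eight of ten lie between -7.4 kcal/mol and -5.7 kcal/mol: this step lies inside that span. The barrier at B3LYP/def2-SVP with the class's median added came within 0.9 kcal/mol of the barrier at B3LYP-D3(BJ)/def2-SVP in eight of ten or more of these steps: allow for as much on a next step of the class. On this step itself 12.9 kcal/mol with the median added gives 6.3 kcal/mol, 0.2 kcal/mol from the 6.1 kcal/mol at B3LYP-D3(BJ)/def2-SVP: within that allowance; without the median added the miss is 6.8 kcal/mol; this step is one of the 36 steps counted.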